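How far along its path does the saddle point of this step lie, and where does that stand among steps of the same class?

Let us begin at the reactant end of the path, where no bond has started to change, and set the reaction down as drawn: `CO[C:3]1=[C:6]([Si](C)(C)C)[CH2:5][S:1](=O)(=O)[CH2:8]1>>CO[C:3]([C:6]([Si](C)(C)C)=[CH2:5])=[CH2:8].O=[S:1]=O`. The step drawn here, read from left to right, is a cheletropic loss of sulfur dioxide from a 3-sulfolene to a diene.

Take the reactant, `CO[C:3]1=[C:6]([Si](C)(C)C)[CH2:5][S:1](=O)(=O)[CH2:8]1`, atom by atom. It is a five-membered ring, and walking round it you meet S1, C5, C6, C3 and C8, and then S1 again. S1 carries two oxygens, each by a double bond, and it is joined to the ring carbons C5 and C8. Both of these are methylene carbons, with nothing on them but hydrogens. The ring's one carbon-carbon double bond links C3 and C6, and each end of it carries a group. A methoxy group sits on C3, attached through its oxygen. A trimethylsilyl group sits on C6, attached through its silicon. So the two methylene carbons have different neighbours: C8 stands next to the carbon with the methoxy group, and C5 stands next to the carbon with the trimethylsilyl group.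

Now look at the other side of the arrow, where there are two molecules. One is `O=[S:1]=O`, which is sulfur dioxide: S1 with its two oxygens, free of the carbon skeleton. The other is `[CH2:8]=[C:3](OC)[C:6](=[CH2:5])[Si](C)(C)C`, an open chain of four carbons running C8, C3, C6, C5.

Comparing the two sides tells you which bonds change. C5-S1 breaks. C8-S1 breaks. Those are the two bonds that are lost, and no bond forms between atoms that were apart in the reactant. The carbon skeleton then rearranges its bonding: C5-C6 rises to a double bond, C3-C8 rises to a double bond, and C6-C3 drops to a single bond. All five changes belong to the same step. The substituents stay where they were, so the diene has methylene ends at C5 and C8, with the methoxy group still on C3 and the trimethylsilyl group still on C6.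

Energies are electronic, at B3LYP-D3(BJ)/def2-SVP in the gas phase, counted from the minimum at the reactant end of the path; how far a bond has come means the share made of its change in Wiberg bond order between the path's two ends. The barrier comes to 16.4 kcal/mol, the reaction energy to -3.2 kcal/mol. The saddle point in numbers: C5-S1 2.38 Å (bond order 0.32) and C8-S1 2.10 Å (bond order 0.49). 49%: so far, on the mean, the two breaking bonds have come at the saddle point; over 408 steps of the class, computed alike, the median is 54%, and the middle eight tenths run from 50% to 58%: this step lies at the lower edge of that span, within a point of its end. Up to a reaction energy of +1.1 kcal/mol, their median, these steps make up the half with the lower reaction energies, with saddle points at a median of 54%; the other half at 55%: within a point of each other: in this class the two halves do not part; this step is of the half with the lower reaction energies. Three classes computed alike, in the order of their median reaction energies, each with that median and with the median of how far the bonds have come at its saddle points: 165 steps of the kind a Curtius rearrangement: -47.7 kcal/mol, 35%; 251 steps of the kind a [2+2] cycloaddition of two ketenes to a 4-alkylidene beta-lactone (the diketene type): -30.8 kcal/mol, 33%; this step's own class, 408 steps: +1.1 kcal/mol, 54%. Eight of ten or more of the steps of this step's class keep within 4 points of its median; allow for as much on a next step of the class. With the geometries unchanged, a better level, ωB97M-V/def2-TZVP, gives this step a barrier of 30.6 kcal/mol and a reaction energy of +11.6 kcal/mol. In electronic energy the step is therefore uphill, not downhill. At ωB97M-V/def2-TZVP the median reaction energy for this step's class would be about +14 kcal/mol in place of +1.1 kcal/mol. At ωB97M-V/def2-TZVP the median reaction energy for the Curtius rearrangement would be about -56 kcal/mol in place of -47.7 kcal/mol.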